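`N#Cc1ccc([C:5]2=[CH:2][CH2:8][CH:6]=[CH:10][CH2:1]2)cc1`

A para-cyanophenyl group sits on C5 of the six-membered ring in the step drawn as `N#Cc1ccc([C:5]2=[CH:2][CH2:8][CH:6]=[CH:10][CH2:1]2)cc1>>N#Cc1ccc(-[c:5]2[cH:2][cH:8][cH:6][cH:10][cH:1]2)cc1.[H][H]`. As drawn, from left to right, this step is a loss of dihydrogen from a cyclohexa-1,4-diene to an arene. The left side holds one molecule: a benzene ring that bears a cyano group and, para to it, the six-membered carbocycle with its two ring double bonds. The right side holds two molecules: dihydrogen and a biaryl, in which two arene rings are joined through C5 and the cyano group stands para to that link. The reacting carbons are C8 and C1, the two methylene carbons of the carbocycle, which stand opposite each other in the ring. C8 lies between C2 and C6, each a ring carbon with one hydrogen. C1 lies between C10, which has one hydrogen, and C5, which carries the aryl group and no hydrogen. The new bond is H8-H1, between a hydrogen from C8 and a hydrogen from C1. H8-C8 and C1-H1 are gone on the product side, where C8 and C1 each bear one hydrogen. C8-C2, C8-C6, C5-C1 and C1-C10, single in the reactant, gain double-bond character. C2-C5 and C10-C6, double in the reactant, are arene ring bonds in the product. Electronic energies in the gas phase are used throughout; a reaction energy is the difference between the separate, relaxed molecules of the two sides; one set of geometries, optimised at B3LYP-D3(BJ)/def2-SVP, serves both levels. From B3LYP-D3(BJ)/def2-SVP to ωB97M-V/def2-TZVP this step's reaction energy goes from -1.5 kcal/mol to 0.8 kcal/mol, a shift of +2.3 kcal/mol; the reaction energy's sign turns between the two levels. Among the 117 steps counted for this class, shifts run from +2.3 kcal/mol to +3.5 kcal/mol in eight cases of ten, with a median of +2.7 kcal/mol; among those counted, this step lies at the lower end of that span. As to a further step of the class, the reaction energy at ωB97M-V/def2-TZVP is estimated as the one at B3LYP-D3(BJ)/def2-SVP plus 2.7 kcal/mol; 0.8 kcal/mol is the margin, as far as that span reaches from the median; the margin is on the shift between the two levels alone, not on how accurate either level is. On this step: -1.5 kcal/mol plus 2.7 kcal/mol gives 1.2 kcal/mol; at ωB97M-V/def2-TZVP the calculation gives 0.8 kcal/mol; the two values lie 0.4 kcal/mol apart, inside the margin.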